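`C[C:8](C)=[C:9]=O.C[C:6]#[C:7]C#N`

Which bonds are made and which lose order among C8, C9, C6 and C7 can be read from the reaction as drawn: `C[C:8](C)=[C:9]=O.C[C:6]#[C:7]C#N>>C[C:8]1(C)[C:9](=O)[C:7](C#N)=[C:6]1C`. The step drawn here, read from left to right, is a [2+2] cycloaddition of a ketene with an alkyne to a cyclobutenone.

The ketene, `C[C:8](C)=[C:9]=O`, is a chain of three heavy atoms joined by two double bonds: C8, then C9, then the oxygen. C8 stands at the carbon end of that chain and carries two methyl groups. C9 is bonded to C8 and to the oxygen and carries nothing else. The alkyne, `C[C:6]#[C:7]C#N`, has its reacting triple bond between C6 and C7, and the two ends differ. C6 bears a methyl group. C7 bears a cyano group, whose own triple bond between carbon and nitrogen is drawn unchanged on both sides. None of the four labelled carbons carries a hydrogen.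

Two new bonds join the molecules. C8-C6 forms between the dimethyl-bearing carbon of the ketene and the methyl-bearing carbon of the alkyne. C9-C7 forms between the middle carbon of the ketene and the cyano-bearing carbon of the alkyne. The C8-C9 double bond drops to a single bond. The C7-C6 triple bond drops to a double bond. The carbon-oxygen double bond on C9 is drawn on both sides.

What is new in the product, `C[C:8]1(C)[C:9](=O)[C:7](C#N)=[C:6]1C`, is a four-membered ring of C8, C9, C7 and C6: C8 is now a quaternary ring carbon with both methyl groups, C9 a ring carbonyl carbon, and C7 and C6 the alkene carbons of the ring, with the cyano group and the methyl group.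

The geometries come from B3LYP-D3(BJ)/def2-SVP; the barriers, electronic energies in the gas phase, count from the separated molecules. -1.3 kcal/mol: by so much this step's barrier moves from M06-2X/def2-TZVP, 33.0 kcal/mol, to ωB97M-V/def2-TZVP, 31.7 kcal/mol. Its class, 51 steps computed alike, has a median of -0.8 kcal/mol for that change, with eight of ten from -1.4 kcal/mol to +0.3 kcal/mol: this step lies inside that span. A next step of this class computed alike: its barrier at M06-2X/def2-TZVP plus the class's median, give or take 1.1 kcal/mol, is what to expect at ωB97M-V/def2-TZVP: it held in eight of ten or more of these steps. For this step too the sum came within the allowance: 32.2 kcal/mol, 0.5 kcal/mol from its barrier at ωB97M-V/def2-TZVP; with nothing added the two barriers lie 1.3 kcal/mol apart; this step is one of the 51 steps counted.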